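`CC(C)[C:2](COC/[CH:8]=[CH:9]/[CH:7]=[CH2:4])=[CH2:3]`

An isopropyl group sits on C2, the inner carbon of a terminal alkene whose methylene end is C3. C2 also carries a methylene carbon, and from it an ether oxygen and a second methylene lead to C8. C8 opens a conjugated chain of four carbons, C8, C9, C7 and C4, and C4 is its methylene end. C9 and C7 carry hydrogen alone. As drawn, the step runs `CC(C)[C:2](COC/[CH:8]=[CH:9]/[CH:7]=[CH2:4])=[CH2:3]>>CC(C)[C@:2]12COC[C@H:8]1[CH:9]=[CH:7][CH2:4][CH2:3]2`.

As drawn, from left to right, this step is an intramolecular Diels-Alder reaction.

Two bonds form, C4-C3 and C8-C2. C7-C9 rises to a double bond, while C4-C7, C9-C8 and C3-C2 each drop to a single bond. The product has a five-membered ring holding the ether oxygen, fused to a six-membered ring.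

The forecaster reasoned that the alkyl-substituted alkene and the plain diene offered no electronic activation. It also reasoned that C2 would become a quaternary carbon. The short tether was thought to force some distortion of the diene. In the forecaster's view these effects would push the barrier above that of an activated cycloaddition. The forecaster expected a strongly exothermic step, since two pi bonds would give way to two sigma bonds. It expected the fused bicycle and the quaternary centre to temper that release slightly.

How high is the climb? Here the level is ωB97M-V/def2-TZVP//B3LYP-D3(BJ)/def2-SVP in the gas phase, energies are told in electronic energy and a barrier is measured from the reactant at its lowest located minimum, save where something else is named. The calculation finds a barrier that comes to 28.2 kcal/mol in electronic energy above the reactant at its lowest located minimum at ωB97M-V/def2-TZVP//B3LYP-D3(BJ)/def2-SVP in the gas phase. The blind forecast of 29.0 kcal/mol for the barrier in electronic energy above the reactant at its lowest located minimum at ωB97M-V/def2-TZVP//B3LYP-D3(BJ)/def2-SVP in the gas phase proved 0.8 kcal/mol too high, which counts as a hit.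

Zero-point motion comes in next, and the step then has a barrier that comes to 28.9 kcal/mol in electronic energy with zero-point energy above the reactant at its lowest located minimum at ωB97M-V/def2-TZVP//B3LYP-D3(BJ)/def2-SVP in the gas phase. Enthalpy follows, with a barrier that comes to 27.5 kcal/mol in enthalpy above the reactant at its lowest located minimum at ωB97M-V/def2-TZVP//B3LYP-D3(BJ)/def2-SVP in the gas phase. Passing to free energy yields a barrier that comes to 33.0 kcal/mol in free energy (harmonic, 1 atm) above the reactant at its lowest located minimum at ωB97M-V/def2-TZVP//B3LYP-D3(BJ)/def2-SVP in the gas phase.

The treatment of low modes after Grimme places each vibration's entropy between that of a harmonic oscillator and that of a free rotor, closer to the rotor the softer the vibration, while zero-point energy and enthalpy stay harmonic. Treated that way, the step has a barrier that comes to 31.3 kcal/mol in free energy (low modes after Grimme, 1 atm) above the reactant at its lowest located minimum at ωB97M-V/def2-TZVP//B3LYP-D3(BJ)/def2-SVP in the gas phase.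

With the standard state changed, the harmonic treatment yields a barrier that comes to 33.0 kcal/mol in free energy (harmonic, 1 M) above the reactant at its lowest located minimum at ωB97M-V/def2-TZVP//B3LYP-D3(BJ)/def2-SVP in the gas phase. The Grimme treatment then yields a barrier that comes to 31.3 kcal/mol in free energy (low modes after Grimme, 1 M) above the reactant at its lowest located minimum at ωB97M-V/def2-TZVP//B3LYP-D3(BJ)/def2-SVP in the gas phase.

The path closes with a -39.2 kcal/mol reaction energy in electronic energy between the minima at the two ends of the path at ωB97M-V/def2-TZVP//B3LYP-D3(BJ)/def2-SVP in the gas phase. The calculation also has a -35.5 kcal/mol reaction energy in electronic energy between the minima at the two ends of the path at B3LYP-D3(BJ)/def2-SVP in the gas phase. The step shows a -36.0 kcal/mol reaction energy in electronic energy between the reactant and the product, each at its lowest located minimum at ωB97M-V/def2-TZVP//B3LYP-D3(BJ)/def2-SVP in the gas phase. The blind forecast of -34.0 kcal/mol for the reaction energy in electronic energy between the reactant and the product, each at its lowest located minimum at ωB97M-V/def2-TZVP//B3LYP-D3(BJ)/def2-SVP in the gas phase proved 2.0 kcal/mol too high, which counts as a hit.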